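Two bonds define the step `C=C/[C:6](c1cccc([N+](=O)[O-])c1)=[CH:3]\[CH:8]=[CH:7]/[CH3:5]>>C=C[C@@H:6](c1cccc([N+](=O)[O-])c1)/[CH:3]=[CH:8]\[CH:7]=[CH2:5]`: H5-C6 forms and H5-C5 breaks. H5 starts on C5, the methyl carbon at one end of the chain, and ends on C6, the carbon that carries the vinyl group and the nitrophenyl ring on both sides of the arrow. Between these two carbons the chain runs through C7, C8 and C3, and each of its links changes as well: C5-C7 rises to a double bond, C8-C3 rises to a double bond, C7-C8 drops to a single bond and C3-C6 drops to a single bond. In the product C6 holds four different groups, the former H5 among them.

The step drawn here, read from left to right, is a [1,5]-sigmatropic hydrogen shift.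

How high does the saddle point of this step lie, and how far does that number differ from one level to the next? What separates the two ends of the step at each level? The saddle point and the minima on both sides were optimised at B3LYP-D3(BJ)/def2-SVP in the gas phase, and every other level that appears here is a single point on those structures. Unless something else is named, an energy here is an electronic energy at B3LYP-D3(BJ)/def2-SVP in the gas phase, and a barrier is counted from the reactant at its lowest located minimum. The calculation places the step at a barrier of 40.6 kcal/mol in electronic energy above the reactant at its lowest located minimum at B3LYP-D3(BJ)/def2-SVP in the gas phase. For the two ends of the step it returns a reaction energy of 10.7 kcal/mol in electronic energy between the separate, relaxed molecules of the two sides at B3LYP-D3(BJ)/def2-SVP in the gas phase.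

Now the dispersion term, which the level of the optimisation contains. With that term left out, the same structures yield a barrier of 43.4 kcal/mol in electronic energy above the reactant at its lowest located minimum at B3LYP/def2-SVP//B3LYP-D3(BJ)/def2-SVP in the gas phase. The two ends of the step then stand apart by a reaction energy of 11.0 kcal/mol in electronic energy between the separate, relaxed molecules of the two sides at B3LYP/def2-SVP//B3LYP-D3(BJ)/def2-SVP in the gas phase. At B3LYP-D3(BJ)/def2-SVP, in electronic energy, the D3(BJ) dispersion term lowers the barrier, counted from the reactant at its lowest located minimum, by 2.8 kcal/mol.

What happens when the basis set alone changes? A single point on the same structures provides a barrier of 41.9 kcal/mol in electronic energy above the reactant at its lowest located minimum at B3LYP-D3(BJ)/def2-TZVP//B3LYP-D3(BJ)/def2-SVP in the gas phase. Between the two ends of the step it places a reaction energy of 10.1 kcal/mol in electronic energy between the separate, relaxed molecules of the two sides at B3LYP-D3(BJ)/def2-TZVP//B3LYP-D3(BJ)/def2-SVP in the gas phase. In electronic energy in the gas phase, the change from B3LYP-D3(BJ)/def2-SVP to B3LYP-D3(BJ)/def2-TZVP//B3LYP-D3(BJ)/def2-SVP raises the barrier, counted from the reactant at its lowest located minimum, by 1.3 kcal/mol.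

And with functional and basis set changed at once? Another single point brings a barrier of 42.1 kcal/mol in electronic energy above the reactant at its lowest located minimum at ωB97X-D/6-311+G(d,p)//B3LYP-D3(BJ)/def2-SVP in the gas phase. The two ends of the step are separated there by a reaction energy of 7.7 kcal/mol in electronic energy between the separate, relaxed molecules of the two sides at ωB97X-D/6-311+G(d,p)//B3LYP-D3(BJ)/def2-SVP in the gas phase. In electronic energy in the gas phase, the change from B3LYP-D3(BJ)/def2-SVP to ωB97X-D/6-311+G(d,p)//B3LYP-D3(BJ)/def2-SVP raises the barrier, counted from the reactant at its lowest located minimum, by 1.5 kcal/mol.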